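Start with what the drawing gives you. On the board stand the diene `FC(F)(F)[C:7]([CH:6]=[CH2:5])=[CH2:1]` and the imine `C/[N:9]=[CH:4]/c1ccncc1`. What sits on the reacting atoms? In the diene, C1 and C5 are the two methylene ends, C6 carries one hydrogen, and C7 carries the trifluoromethyl group and is bonded to both C1 and C6. In the imine, C4 carries the pyridine ring and N9 carries the methyl group.

Which bonds can form? You have two ways of joining the molecules. In the para pairing, drawn as `FC(F)(F)[C:7]([CH:6]=[CH2:5])=[CH2:1].C/[N:9]=[CH:4]/c1ccncc1>>C[N:9]1[CH2:1][C:7](C(F)(F)F)=[CH:6][CH2:5][C@@H:4]1c1ccncc1`, C5-C4 forms and C1-N9 forms, giving `CN1CC(C(F)(F)F)=CC[C@@H]1c1ccncc1`. In the meta pairing, drawn as `FC(F)(F)[C:7]([CH:6]=[CH2:5])=[CH2:1].C/[N:9]=[CH:4]/c1ccncc1>>C[N:9]1[CH2:5][CH:6]=[C:7](C(F)(F)F)[CH2:1][C@H:4]1c1ccncc1`, C1-C4 forms and C5-N9 forms, giving `C[N:9]1[CH2:5][CH:6]=[C:7](C(F)(F)F)[CH2:1][C@H:4]1c1ccncc1`. Either way a six-membered ring results. In that ring C6-C7 rises to a double bond, C5-C6 drops to a single bond, C7-C1 drops to a single bond and C4-N9 drops to a single bond. Each pairing goes by two names, exo and endo, with the same bonds under both names. That gives you four paths: exo para, endo meta, endo para and exo meta.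

What would a forecaster who saw only these structures expect? The forecaster reasoned that the trifluoromethyl group would draw electron density from the double bond it sits on. It reasoned that C1 would then be the poorer nucleophile and C5 the richer end. The forecaster expected C4 to be the electrophilic end of the imine. The forecaster judged that pairing C5 with C4 and C1 with N9 would be the natural polarity match. The forecaster expected that both meta paths would lie above both para paths. For the para paths, the pyridine ring should lie over the diene and gain attractive contact, and the forecaster expected that endo para would have the lowest barrier, with exo para next. For the meta paths, the forecaster reasoned that an endo pyridine ring would be pushed toward the trifluoromethyl group, and it expected that exo meta would lie below endo meta.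

Now the energies. What follows is electronic energy at ωB97M-V/def2-TZVP on geometries from B3LYP-D3(BJ)/def2-SVP in the gas phase, with each barrier counted from the separated molecules, wherever nothing else is named. The blind forecast that the barriers would rise in the order the endo para path, the exo para path, the exo meta path and the endo meta path does not hold: in rising order of the barrier in electronic energy above the separated molecules at ωB97M-V/def2-TZVP//B3LYP-D3(BJ)/def2-SVP in the gas phase: the exo para path, 17.3 kcal/mol; the exo meta path, 19.6 kcal/mol; the endo para path, 20.8 kcal/mol; the endo meta path, 22.1 kcal/mol.

Take the two exo paths: the exo para path is favoured over the exo meta path, of the paths computed. In the calculation, the barrier in electronic energy above the separated molecules at ωB97M-V/def2-TZVP//B3LYP-D3(BJ)/def2-SVP in the gas phase of the exo meta path lies 2.3 kcal/mol above that of the exo para path. What do the products show? As computed, in rising order of the reaction energy in electronic energy between the separate, relaxed molecules of the two sides at ωB97M-V/def2-TZVP//B3LYP-D3(BJ)/def2-SVP in the gas phase: the endo meta path, -35.1 kcal/mol, and the exo meta path, -35.1 kcal/mol, and the endo para path, -34.7 kcal/mol, and the exo para path, -34.7 kcal/mol, about the same.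

Now step inside the transition states, where the reacting atoms form a ring of six atoms on each path. Charges are IAO charges and bond orders are Wiberg bond orders in the IAO basis, at B3LYP-D3(BJ)/def2-SVP. How far have the new bonds come? The transition state is early in all four paths.

Begin with the exo para path. On average the two forming bonds stand at 34% of their change in bond order at the transition state of the exo para path, and C1-N9 is further along than C5-C4 at the transition state of the exo para path. That saddle point has a synchronicity of 0.42 at the transition state of the exo para path.

Turn to the endo meta path, with its other pairing of atoms. On average the two forming bonds stand at 38% of their change in bond order at the transition state of the endo meta path, and at the transition state of the endo meta path, C1-C4 is less advanced than C5-N9. That saddle point has a synchronicity of 0.57 at the transition state of the endo meta path.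

Next comes the endo para path. On average the two forming bonds stand at 36% of their change in bond order at the transition state of the endo para path, and at the transition state of the endo para path, C1-N9 is further along than C5-C4. Here you read a synchronicity of 0.46 at the transition state of the endo para path.

Now the exo meta path. On average the two forming bonds stand at 35% of their change in bond order at the transition state of the exo meta path, and at the transition state of the exo meta path, C5-N9 is further along than C1-C4. Here you read a synchronicity of 0.50 at the transition state of the exo meta path.

What do the two imine atoms carry in these four structures? You find -0.01 e on C4 at the transition state of the exo para path and -0.16 e on N9. The same two atoms carry 0.01 e on C4 at the transition state of the endo meta path and -0.20 e on N9. Beside these you can set 0.02 e on C4 at the transition state of the endo para path and -0.18 e on N9. Then come -0.02 e on C4 at the transition state of the exo meta path and -0.17 e on N9.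

Does the barrier go along with the charge on C4 at the transition state?

Among the four paths, in every pair that differs in both, the lower barrier in electronic energy above the separated molecules at ωB97M-V/def2-TZVP//B3LYP-D3(BJ)/def2-SVP in the gas phase goes with the more negative charge on C4 at the transition state; in three further pairs the barrier differs though that charge does not.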